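`O=[C:5]=[C:2](Cl)Cl.CCC[C:9]#[C:7]CC`

Two bonds have to be made, C2-C7 and C5-C9, and the reaction in front of me is `O=[C:5]=[C:2](Cl)Cl.CCC[C:9]#[C:7]CC>>CCC[C:9]1=[C:7](CC)[C:2](Cl)(Cl)[C:5]1=O`. As drawn, from left to right, this step is a [2+2] cycloaddition of a ketene with an alkyne to a cyclobutenone.

I read the atoms off the drawing. C5 is the carbon that carries the oxygen. C2 is its neighbour and carries both chlorines. On the alkyne, C7 bears the ethyl group and C9 bears the propyl group. So C2 bonds to C7 and C5 bonds to C9. That joins C2, C5, C9 and C7 into a four-membered ring. C2-C5 drops to a single bond. The triple bond C9-C7 ends as the double bond of the ring. The oxygen stays on C5 as a carbonyl group, and both chlorines stay on C2.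

Now I fix the structures. I take the saddle point and the minima on both sides as optimised at B3LYP-D3(BJ)/def2-SVP. Every other level here is a single point on those structures. That leaves me three questions. How high is the barrier to this saddle point? How far does that number differ from level to level? And what energy separates the two sides of the step? Unless the sentence names something else, read every energy as electronic energy at B3LYP-D3(BJ)/def2-SVP in the gas phase and every barrier as measured from the separated molecules.

I take the shifts one at a time. I begin with a change of basis set alone. With B3LYP-D3(BJ)/def2-SVP as the reference, B3LYP-D3(BJ)/def2-TZVP//B3LYP-D3(BJ)/def2-SVP gives a barrier, counted from the separated molecules, that is 2.4 kcal/mol higher, in electronic energy in the gas phase. Next I keep the basis set and change the functional. With B3LYP-D3(BJ)/def2-SVP as the reference, ωB97X-D/def2-SVP//B3LYP-D3(BJ)/def2-SVP gives a barrier, counted from the separated molecules, that is 3.7 kcal/mol higher, in electronic energy in the gas phase. One level remains. With B3LYP-D3(BJ)/def2-SVP as the reference, B3LYP/6-31G(d)//B3LYP-D3(BJ)/def2-SVP gives a barrier, counted from the separated molecules, that is 6.3 kcal/mol higher, in electronic energy in the gas phase.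

What are the barriers themselves? I write them down in the same sequence, starting from the level of the geometry. The saddle point of this step carries a barrier of 4.6 kcal/mol at B3LYP-D3(BJ)/def2-SVP in the gas phase, in electronic energy, above the separated molecules. With the change of basis set I write down a barrier of 7.0 kcal/mol at B3LYP-D3(BJ)/def2-TZVP//B3LYP-D3(BJ)/def2-SVP in the gas phase, in electronic energy, above the separated molecules. With the change of functional I note a barrier of 8.3 kcal/mol at ωB97X-D/def2-SVP//B3LYP-D3(BJ)/def2-SVP in the gas phase, in electronic energy, above the separated molecules. The remaining level gives a barrier of 10.9 kcal/mol at B3LYP/6-31G(d)//B3LYP-D3(BJ)/def2-SVP in the gas phase, in electronic energy, above the separated molecules.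

Now the other end of the path. I compare the ketene and the alkyne, apart and relaxed, with the ring `CCCC1=C(CC)C(Cl)(Cl)C1=O`. I begin with a -62.1 kcal/mol reaction energy at B3LYP-D3(BJ)/def2-SVP in the gas phase, in electronic energy, between the separate, relaxed molecules of the two sides. Then I note a -54.3 kcal/mol reaction energy at B3LYP-D3(BJ)/def2-TZVP//B3LYP-D3(BJ)/def2-SVP in the gas phase, in electronic energy, between the separate, relaxed molecules of the two sides. Beside it I place a -66.9 kcal/mol reaction energy at ωB97X-D/def2-SVP//B3LYP-D3(BJ)/def2-SVP in the gas phase, in electronic energy, between the separate, relaxed molecules of the two sides. I close with a -54.2 kcal/mol reaction energy at B3LYP/6-31G(d)//B3LYP-D3(BJ)/def2-SVP in the gas phase, in electronic energy, between the separate, relaxed molecules of the two sides.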